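`Clc1ccc[c:2]([N+:6]#[C-:8])c1`

Two bonds have to change here: C2-C8 has to be made and C2-N6 has to be broken, as you can read from the labels in this reaction: `Clc1ccc[c:2]([N+:6]#[C-:8])c1>>Clc1ccc[c:2]([C:8]#[N:6])c1`. The step drawn here, read from left to right, is a rearrangement of an isocyanide to a nitrile.

What are you looking at on the left? You have a benzene ring, six carbons, with two substituents on it: a chlorine and the isocyanide group. C2 is the ring carbon that carries the isocyanide group, and it does so through N6. That nitrogen bears a formal plus charge and holds a triple bond to C8. And what does C8 carry? It is bonded to N6 alone, it stands at the end of the group, and it bears a formal minus charge.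

Where is the chlorine? It sits on a ring carbon meta to C2, which means that one ring carbon lies between the two substituted positions. The other four ring carbons each carry a hydrogen. Is anything added or lost in this step? No: the same atoms stand on both sides of the arrow, and the ring with its chlorine is drawn alike in both structures.

And on the right? The new bond is C2-C8, which gives the ring a cyano group. C8 now bears C2 and holds the triple bond to N6, N6 is the end atom, bonded to C8 alone, and the two formal charges are gone.

Geometries from B3LYP-D3(BJ)/def2-SVP; on them electronic energies in the gas phase, barriers from the reactant at its lowest located minimum. 42.3 kcal/mol at B3LYP-D3(BJ)/def2-SVP, 39.5 kcal/mol at B3LYP-D3(BJ)/def2-TZVP: this step's barrier moves by -2.8 kcal/mol between the two. Over 192 steps of the class, computed alike, that change has a median of -2.8 kcal/mol; its middle eight tenths run from -3.4 kcal/mol to -2.5 kcal/mol: this step lies inside that span. Add the class's median to a barrier at B3LYP-D3(BJ)/def2-SVP: in eight of ten or more of these steps the sum lay within 0.6 kcal/mol of the barrier at B3LYP-D3(BJ)/def2-TZVP; on a next step of the class allow for as much. For this step too the sum came within the allowance: 39.5 kcal/mol, 0.0 kcal/mol from its barrier at B3LYP-D3(BJ)/def2-TZVP.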